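The forecaster saw the structures and the list of changing bonds, and it saw no number from the calculation. The step as drawn is `CC(C)CN[c:1]1ccc2c3c(cc(C#N)c4nc5ccccc5n43)s[c:5]2[cH:4]1.[CH3:7]>>CC(C)CN[C:1]1C=Cc2c3c(cc(C#N)c4nc5ccccc5n43)s[c:5]2[C@@H:4]1[CH3:7]`. In the substrate, C4 carries a hydrogen in a six-membered ring and stands between C1, which bears the secondary amino nitrogen, and C5, which bears the ring sulfur. The one bond that forms is C4-C7, to the carbon of the methyl radical. In the product, C4 bears both the hydrogen and the methyl group, and C1-C4 and C5-C4 drop to single bonds. The change drawn is an addition of a small carbon radical to a ring carbon of a six-membered aromatic ring.

The forecaster expected the step to release energy, and it reasoned that the transition state would be early. It reasoned that the unpaired electron would sit largely on C1, where the nitrogen lone pair should stabilise it. The forecaster thought that the extended fused system should share some of this delocalisation. It also reasoned that the benzo ring should be less strongly aromatic than benzene, so that less would be lost on addition. Little polar help was expected from the methyl radical, and the cyano group was thought to be too remote to matter. The forecaster judged that the barrier should lie below that of methyl addition to plain benzene, with an allowance for the substituents and the fused system. It reasoned that an early transition state would leave the forming C4-C7 bond long.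

For the calculation, gas-phase electronic energy is meant, measured from the separated molecules. The neural network potential OrbMol v2 supplied both energies and geometries.

The energy of the whole step comes out as a -23.1 kcal/mol reaction energy between the separated, relaxed molecules of both sides. Between the reactants and the saddle point stands a barrier of 6.5 kcal/mol. The blind forecast of 6.5 kcal/mol for the barrier was right to the printed digit. The path started from a single starting conformer.

The geometry begins with the two ring bonds at C4, which show C1-C4 of length 1.39 Å at the start of the path and C5-C4 at 1.39 Å at the reactant end of the path. The same two bonds appear as C1-C4 at 1.42 Å at the saddle point and C5-C4 at 1.41 Å at the saddle. The optimised structures give C1-C4 of length 1.51 Å in the path's last minimum, C5-C4 at 1.50 Å at the product end and C4-C7 at 1.54 Å at the end of the path. For the new bond, the computation shows a C4-C7 length of 2.23 Å at the transition state. The forecast of 2.31 Å for C4-C7 proved 0.08 Å too long. The potential was trained to match ωB97M-V with def2-TZVPD. A shift fitted to DFT on similar steps raised the energy of the separated reactants by four tenths of a kcal/mol.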